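`O=C1CC[N+:6](=[CH2:9])[N-:7]1.CC(=O)OCC[C:1]#[CH:2]`

Let us start with what sits on the reacting atoms. C9 is a bare methylene end, double-bonded to N6, and N6 carries the formal positive charge. N7 carries the formal negative charge and stands next to the ring carbonyl group. On the other molecule, C2 is the terminal alkyne carbon with its one hydrogen, while C1 bears a chain of two methylene groups that leads to the ester group.

We write the step on the board: `O=C1CC[N+:6](=[CH2:9])[N-:7]1.CC(=O)OCC[C:1]#[CH:2]>>CC(=O)OCC[C:1]1=[CH:2][CH2:9][N:6]2CCC(=O)[N:7]21`

As drawn, from left to right, this step is a 1,3-dipolar cycloaddition of an azomethine imine to an alkyne.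

C9-C2 and N7-C1 are the new bonds. The drawn product has C9-N6 as a single bond and C2-C1 as a double bond.

What might we anticipate from these drawings? The forecaster reasoned that the ring would hold the dipole planar and ready to react. It reasoned that the ester group would be too far from the triple bond to activate it. The forecaster expected the terminal carbon to bend substantially, and it expected the dipole to give up delocalization on the way to the saddle point. The forecaster judged that these costs would outweigh the help from the ring. Over the whole step the forecaster reasoned that a triple bond would give way to a double bond and two new single bonds. It reasoned that the charge separation of the dipole would be quenched, and that the step should run downhill.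

Now we turn to energies. Unless something else is named, an energy here is an electronic energy at ωB97M-V/def2-TZVP on geometries from B3LYP-D3(BJ)/def2-SVP in the gas phase and a barrier is counted from the separated molecules. The calculation gives a 5.8 kcal/mol barrier at ωB97M-V/def2-TZVP//B3LYP-D3(BJ)/def2-SVP in the gas phase, in electronic energy, above the separated molecules. For the climb itself, the blind forecast of 22.0 kcal/mol for the barrier in electronic energy above the separated molecules at ωB97M-V/def2-TZVP//B3LYP-D3(BJ)/def2-SVP in the gas phase came out 16.2 kcal/mol too high.

We can now walk through the kinds of energy on the board. Zero-point energy brings us to a 7.6 kcal/mol barrier at ωB97M-V/def2-TZVP//B3LYP-D3(BJ)/def2-SVP in the gas phase, in electronic energy with zero-point energy, above the separated molecules. Enthalpy then gives a 6.6 kcal/mol barrier at ωB97M-V/def2-TZVP//B3LYP-D3(BJ)/def2-SVP in the gas phase, in enthalpy, above the separated molecules. Next we write a 23.0 kcal/mol barrier at ωB97M-V/def2-TZVP//B3LYP-D3(BJ)/def2-SVP in the gas phase, in free energy (harmonic, 1 atm), above the separated molecules. Grimme's treatment of the low modes gives a 22.5 kcal/mol barrier at ωB97M-V/def2-TZVP//B3LYP-D3(BJ)/def2-SVP in the gas phase, in free energy (low modes after Grimme, 1 atm), above the separated molecules.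

The standard state we want for dissolved molecules is unit molar concentration, in place of unit pressure of gas. Moving to that state gives a 21.1 kcal/mol barrier at ωB97M-V/def2-TZVP//B3LYP-D3(BJ)/def2-SVP in the gas phase, in free energy (harmonic, 1 M), above the separated molecules. With the low modes treated as well, we arrive at a 20.6 kcal/mol barrier at ωB97M-V/def2-TZVP//B3LYP-D3(BJ)/def2-SVP in the gas phase, in free energy (low modes after Grimme, 1 M), above the separated molecules.

Every barrier up to here starts from the separated molecules. The other zero is the complex that the partners form. From that minimum the calculation shows an 18.3 kcal/mol barrier at ωB97M-V/def2-TZVP//B3LYP-D3(BJ)/def2-SVP in the gas phase, in electronic energy, above the complex of the two partners. The same zero also carries a 21.7 kcal/mol barrier at ωB97M-V/def2-TZVP//B3LYP-D3(BJ)/def2-SVP in the gas phase, in free energy (harmonic, 1 atm), above the complex of the two partners.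

Where does the step lead? We first have a reaction energy of -49.0 kcal/mol at B3LYP-D3(BJ)/def2-SVP in the gas phase, in electronic energy, between the minima at the two ends of the path. We then have a reaction energy of -49.1 kcal/mol at ωB97M-V/def2-TZVP//B3LYP-D3(BJ)/def2-SVP in the gas phase, in electronic energy, between the minima at the two ends of the path. We also have a reaction energy of -61.5 kcal/mol at ωB97M-V/def2-TZVP//B3LYP-D3(BJ)/def2-SVP in the gas phase, in electronic energy, between the separate, relaxed molecules of the two sides. The blind forecast of -46.0 kcal/mol for the reaction energy in electronic energy between the separate, relaxed molecules of the two sides at ωB97M-V/def2-TZVP//B3LYP-D3(BJ)/def2-SVP in the gas phase came out 15.5 kcal/mol too high.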